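`CC(C)(C)OC(=O)[CH:6]=[N+:3]=[N-:8].FC(F)(F)C[C:2]#[CH:5]>>CC(C)(C)OC(=O)[C@H:6]1[N:3]=[N:8][C:2](CC(F)(F)F)=[CH:5]1`

`CC(C)(C)OC(=O)[CH:6]=[N+:3]=[N-:8].FC(F)C[C:2]#[CH:5]>>CC(C)(C)OC(=O)[C@H:6]1[N:3]=[N:8][C:2](CC(F)F)=[CH:5]1`

Each of the two reactions drawn here, read from left to right, is a 1,3-dipolar cycloaddition of a diazo compound to an alkyne.

The single change between the two structures lies in the alkyne: the end carbon of its side chain bears three fluorine atoms in the trifluoromethyl member, and two fluorine atoms and a hydrogen in the difluoromethyl member. The diazo compound, the same in both members, is tert-butyl diazoacetate. Its C6 carries a hydrogen and the tert-butyl ester group and is doubly bonded to N3, which has a formal positive charge; N3 is doubly bonded to the terminal N8, which has a formal negative charge. The alkyne is terminal: C5 carries a hydrogen, and C2 carries a methylene group, to which the trifluoromethyl or difluoromethyl group is attached. In both reactions two bonds form, C6-C5 and N8-C2, and none breaks. C6-N3 drops to a single bond, the triple bond C5-C2 drops to a double bond, and N3-N8 is drawn double on both sides. The changed group stands on no reacting atom and next to none: the methylene group separates it from C2, one end of the new bond N8-C2. Each product is neutral and holds a ring of five atoms: C6, N3, N8, C2 and C5. In that ring, C6 bears the ester group and a hydrogen, C5 a hydrogen, and C2 the fluorinated side chain.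

Which barrier is the lower is said only for gaps over 1.0 kcal/mol; all barriers here are electronic energies in the gas phase; the zero of both barriers is the separated molecules; both levels use one set of geometries, optimised at B3LYP-D3(BJ)/def2-SVP. At B3LYP-D3(BJ)/def2-SVP one finds a barrier of 13.1 kcal/mol for the trifluoromethyl member and of 11.7 kcal/mol for the difluoromethyl member: the difluoromethyl member has the lower barrier, by 1.4 kcal/mol. For the trifluoromethyl member the barrier at B3LYP-D3(BJ)/def2-TZVP is 17.2 kcal/mol, for the difluoromethyl member it is 16.6 kcal/mol; with 0.6 kcal/mol between the two, the barriers are too close to call. From B3LYP-D3(BJ)/def2-SVP to B3LYP-D3(BJ)/def2-TZVP the trifluoromethyl member's barrier moves by +4.1 kcal/mol and the difluoromethyl member's by +4.9 kcal/mol; the gap between the two, counted as the difluoromethyl member's barrier less the trifluoromethyl member's, changes from -1.4 kcal/mol to -0.6 kcal/mol, by 0.8 kcal/mol. With 560 pairs of 484 reactions of this class counted, 2.5 kcal/mol is the median size of a barrier's move and 0.4 kcal/mol that of a gap's; eight of ten gaps move by 1.0 kcal/mol or less; of the 403 pairs whose gap is called at B3LYP-D3(BJ)/def2-SVP, the order at B3LYP-D3(BJ)/def2-TZVP is the same in 353, the reverse in 1 and too close to call in 49; this pair is among those counted. For a further pair of this class, the gap at B3LYP-D3(BJ)/def2-TZVP is usually found within 1.0 kcal/mol of the gap at B3LYP-D3(BJ)/def2-SVP; against a gap's 0.4 kcal/mol, a barrier's own median move is 2.5 kcal/mol: twice as much or more; how true either level is lies outside these numbers. Here the gap moves by 0.8 kcal/mol, which is within the allowance of 1.0 kcal/mol; the order of the two is called at B3LYP-D3(BJ)/def2-SVP and too close to call at B3LYP-D3(BJ)/def2-TZVP.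

How often such an estimate holds was counted on some computed cases of the class; for further cases it may hold less often.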